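On seeing `C=C[C:9]12[CH:8]=[C:3](C)[N:1]1O2`, the forecaster thought of a fused bicycle waiting to open. As drawn, a three-membered ring of C9, the oxygen and N1 shares its C9-N1 edge with a four-membered ring of C9, N1, C3 and C8. C9 carries a vinyl group and C3 a methyl group. In the product `C=Cc1cc(C)no1` the same five atoms make up a single five-membered ring. The only bond that has to go is the shared edge, and no new bond is needed.

The forecaster reasoned that a bond belonging to two small rings at once should be weak from the start. Stretching it was expected to relieve both rings in one motion. The forecaster argued that the step should release a great deal of energy, since a delocalised five-membered heterocycle would replace the fused skeleton. The forecaster inferred that the transition state should come early, and that delocalisation in the opening ring would already stabilise it. The vinyl group was expected to help by conjugating with the p orbital developing on C9. The forecaster concluded that the barrier should lie below the cost of cleaving an ordinary isolated bond, and that the bond should be stretched only moderately at the saddle point.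

The geometry comes first. The optimised reactant has a C9-N1 distance of 1.46 Å at the reactant end of the path. At the saddle point the same pair of atoms shows a C9-N1 distance of 1.91 Å at the transition state. On this length, the forecast of 1.90 Å for C9-N1 came out 0.01 Å too short, which counts as a hit.

The next question is how much bonding remains across that gap. For what follows, bond orders are Wiberg bond orders in the IAO basis and charges are IAO charges, at B3LYP-D3(BJ)/def2-SVP. The analysis finds a bond order of 0.39 for C9-N1 at the transition state, and C9-N1 has made 68% of its change in bond order. The rest of the ring is described by a bond order of 0.98 for C9-C8, a bond order of 1.65 for C3-C8 and a bond order of 1.14 for C3-N1. Through the whole change, along the path the bonds change in one stage. The two atoms of the opening edge can also be followed by their charges. C9 goes from a charge of 0.31 e on C9 at the reactant end of the path to a charge of 0.41 e on C9 at the transition state. N1 goes from a charge of -0.16 e on N1 at the reactant end of the path to a charge of -0.29 e on N1 at the transition state. As to where the saddle point lies along the path, the blind forecast that the transition state would be early does not hold: this is a late transition state.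

The energies remain. By convention, barriers are counted from the minimum at the reactant end of the path; unless something else is named they are given in electronic energy, in the gas phase, at ωB97M-V/def2-TZVP//B3LYP-D3(BJ)/def2-SVP. For the step as a whole the calculation gives a reaction energy of -69.0 kcal/mol in electronic energy between the minima at the two ends of the path at ωB97M-V/def2-TZVP//B3LYP-D3(BJ)/def2-SVP in the gas phase. Reaching the saddle point costs a barrier of 22.7 kcal/mol in electronic energy above the minimum at the reactant end of the path at ωB97M-V/def2-TZVP//B3LYP-D3(BJ)/def2-SVP in the gas phase. The blind forecast of 14.0 kcal/mol for the barrier in electronic energy above the minimum at the reactant end of the path at ωB97M-V/def2-TZVP//B3LYP-D3(BJ)/def2-SVP in the gas phase came out 8.7 kcal/mol too low.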